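Student: Which bonds have to be made and broken in this step, and what sits at the atoms involved?

Tutor: Drawn as `C[C:5](=[O:4])[N:3](c1ccncc1)[Si:9](C)(C)C>>C/[C:5]([O:4][Si:9](C)(C)C)=[N:3]\c1ccncc1`, the step has to make Si9-O4 and break Si9-N3. The step drawn here, read from left to right, is a 1,3-shift of a silyl group from nitrogen to oxygen.

The molecule on the left is an amide of acetic acid. C5 is its carbonyl carbon, with a methyl group on it and O4 double-bonded to it. The nitrogen, N3, has no hydrogen: it carries three groups, namely C5, a pyridine ring and a trimethylsilyl group, whose silicon is Si9. The ring is joined to N3 through the carbon opposite the ring nitrogen. The molecule on the right is a silyl imidate, an isomer of the amide with the same atoms joined differently. In it O4 stands singly bonded between C5 and Si9, and N3 has two partners, C5 and the ring carbon. N3-C5 rises to a double bond and C5-O4 drops to a single bond. Around C5 the partners on the right are the methyl group, O4 and N3.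

The energies are electronic, in the gas phase; a reaction energy is the difference between the reactant and the product, each at its lowest located minimum; only the level of the energy changes: the geometries are those of B3LYP-D3(BJ)/def2-SVP. The reaction energy of this step is 0.8 kcal/mol at B3LYP-D3(BJ)/def2-SVP, -1.0 kcal/mol at B3LYP-D3(BJ)/def2-TZVP: the reaction energy shifts by -1.8 kcal/mol; the two levels give the reaction energy opposite signs. Within the class, over 198 counted steps, the median shift is -1.7 kcal/mol and eight of ten fall between -2.3 kcal/mol and -1.5 kcal/mol; this step, one of those counted, lies inside that span. On a further step of the class, the class's rule gives its reaction energy at B3LYP-D3(BJ)/def2-TZVP as the one at B3LYP-D3(BJ)/def2-SVP less 1.7 kcal/mol, give or take 0.6 kcal/mol, that span's farthest reach from its median; it is the shift's spread that the margin measures: how near either level comes to the true value is another matter. This step by the rule: 0.8 kcal/mol less 1.7 kcal/mol comes to -0.9 kcal/mol; the calculation at B3LYP-D3(BJ)/def2-TZVP has -1.0 kcal/mol; 0.1 kcal/mol apart, inside the margin.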